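`C[C@H:5](c1ccoc1)[OH:3].C1C[C:7](=[O:9])C1>>C[C:5](c1ccoc1)=[O:3].C1C[CH:7]([OH:9])C1`

`C[C@H:5](c1c(F)c(F)c(F)c(F)c1F)[OH:3].C1C[C:7](=[O:9])C1>>C[C:5](c1c(F)c(F)c(F)c(F)c1F)=[O:3].C1C[CH:7]([OH:9])C1`

The pair shown is made of two reactions of a single class: each time, from left to right as drawn, an uncatalysed transfer of two hydrogens from an alcohol to a carbonyl group.

Common to both members is one partner: cyclobutanone on the left-hand side, cyclobutanol on the right-hand side. The other left-hand molecule is a secondary alcohol, with C5 carrying a methyl group, H5, the hydroxyl oxygen O3 with its H3, and a ring group. On the right-hand side that molecule is a ketone, with C5 and O3 joined by a double bond. Note for later: the bonds are the same in both members. The right-hand side has two bonds that the left-hand side lacks, H5-C7 and H3-O9. Two bonds are gone, H5-C5 and O3-H3. C5-O3 rises to a double bond, and C7-O9 drops to a single bond.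

The one thing that changes from member to member is the group on C5. The 3-furyl member has a five-membered ring, joined to C5 through a ring carbon, with the ring oxygen two bonds away from that carbon. The pentafluorophenyl member has a six-membered carbon ring, also joined to C5 through a ring carbon, with a fluorine on each of the five remaining ring carbons. On both sides of each reaction the group sits directly on C5, an atom whose bonds change. O3 is bonded to that same atom. C7 and O9 belong to a separate molecule on both sides.

The structures of reactants and products were optimised once, in the gas phase, and both media use them; lower means more negative or less positive, and a lower member is named only where the two differ by more than 1.0 kcal/mol; only the medium changes; the reaction energies stay electronic and at B3LYP-D3(BJ)/def2-SVP; both reaction energies are defined alike: the difference between the separate, relaxed molecules of the two sides, with the left-hand side subtracted.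

In the gas phase, -2.6 kcal/mol is computed as the reaction energy of the 3-furyl member, 4.4 kcal/mol as that of the pentafluorophenyl member; the two differ by 7.0 kcal/mol, with the 3-furyl member the lower.

In a conductor-like polarizable continuum model of toluene the 3-furyl member shows a reaction energy of -2.8 kcal/mol, the pentafluorophenyl member one of 4.2 kcal/mol: the 3-furyl member is lower in reaction energy by 7.0 kcal/mol.

The difference, the pentafluorophenyl member's reaction energy less the 3-furyl member's, is itself a reaction energy: that of a formal exchange, the pentafluorophenyl member's reaction run forwards and the 3-furyl member's run backwards.

Between the gas phase and the conductor-like model of toluene the shifts in reaction energy are -0.2 kcal/mol for the 3-furyl member, -0.2 kcal/mol for the pentafluorophenyl member: the difference stays at +7.0 kcal/mol, the same to the tenth.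

The count for this class covers 250 pairs built from 224 reactions: signs aside, the median is 0.5 kcal/mol for a reaction energy's shift and 0.3 kcal/mol for a difference's change, and 0.6 kcal/mol bounds the change in eight pairs out of ten; a lower member can be named in the gas phase in 160 pairs: in the conductor-like model of toluene the same member is lower in 152, the other in none, and the call is too close in 8; this pair is one of the pairs counted for the class.

In the case of one more pair from this class, the difference in the gas phase serves as the estimate in the conductor-like model of toluene, to within 0.6 kcal/mol eight times out of ten; in 152 of the 160 ranked pairs the lower member stays the same; single reaction energies are shifted more, but less than twice as much: 0.5 kcal/mol against 0.3 kcal/mol in the median; what is measured is the change of medium, not the error of the continuum model.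

The rule holds exactly here: the difference is the same to the tenth at both settings; and the 3-furyl member keeps the lower reaction energy from the gas phase to the conductor-like model of toluene.

How often such an estimate holds was counted on some computed cases of the class; for further cases it may hold less often.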